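`C[CH:6]=[N+:9]=[N-:7].COC[CH:1]=[CH2:3]`

The ring of atoms in which the bonds change consists of five atoms, C6, N9, N7, C3 and C1, and the step as drawn is `C[CH:6]=[N+:9]=[N-:7].COC[CH:1]=[CH2:3]>>COC[C@@H:1]1[C@H:6](C)[N:9]=[N:7][CH2:3]1`.

As drawn, from left to right, this step is a 1,3-dipolar cycloaddition of a diazo compound to an alkene.

The left side holds two separate molecules. The first, `C[CH:6]=[N+:9]=[N-:7]`, is diazoethane: C6 bears a methyl group and one hydrogen and is double-bonded to N9, which carries the formal positive charge, while the terminal N7 carries the formal negative charge. The second, `[CH2:3]=[CH:1]COC`, is allyl methyl ether, whose double bond is C1-C3: C3 is the methylene end, and C1 bears the methoxymethyl group. The right side holds one neutral molecule, `COC[C@H:1]1[CH2:3][N:7]=[N:9][C@H:6]1C`, a five-membered ring with two carbon-nitrogen single bonds. Two bonds form: C6-C1 joins the two carbon ends, and N7-C3 joins the terminal nitrogen to the methylene end. C6-N9 drops to a single bond, and C1-C3 drops to a single bond. The formal charges on N9 and N7 are gone. The methyl group on C6 and the methoxymethyl group on C1 stand on adjacent ring atoms, and both atoms are drawn as stereocentres.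

Both reaction energies are taken between the separate, relaxed molecules of the two sides, the reactant side's energy being taken off the product side's; the class is one in which two molecules become one; everything here is at B3LYP-D3(BJ)/def2-SVP in the gas phase, the geometries and harmonic frequencies too; free energies are for ideal gases at 298.15 K, each species at 1 atm. In electronic energy the reaction energy is -36.2 kcal/mol, in free energy -16.9 kcal/mol: this step's correction comes to +19.3 kcal/mol. The entropy term alone comes to +15.3 kcal/mol: the product is one molecule where two moved and turned freely, and that motion is now vibration; zero-point energy and thermal enthalpy make up the other +4.0 kcal/mol of the correction. Over all 22,021 computed steps in which two molecules become one, whatever their class, none larger than 28 non-hydrogen atoms, the middle one of the corrections is +18.1 kcal/mol; four in five stay between +16.1 kcal/mol and +19.7 kcal/mol; a step of an unknown class can go by this: add 18.1 kcal/mol to its electronic reaction energy, give or take 2.0 kcal/mol. The margin is too narrow for some kinds of joining, though, whose correction is only about 15 kcal/mol. Among 719 counted steps of this class the median correction is +18.4 kcal/mol; +17.2 kcal/mol to +19.5 kcal/mol holds four in five; this step's own correction lies inside that range. The finer rule puts the reaction energy in free energy of a further step of the class at its electronic reaction energy plus 18.4 kcal/mol, margin 1.2 kcal/mol, as far as that range reaches from the median; what the margin covers is the correction's spread, not the error of a reaction energy. Here the rule by the count of molecules yields -18.1 kcal/mol and the calculation -16.9 kcal/mol: a gap of 1.2 kcal/mol, inside that rule's margin of 2.0 kcal/mol. The class's rule yields -36.2 kcal/mol plus 18.4 kcal/mol, that is -17.8 kcal/mol, and leaves 0.9 kcal/mol to the computed -16.9 kcal/mol: inside the class's margin of 1.2 kcal/mol; of the two the class's rule lands nearer.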